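How high is the barrier of this step, and which number do I mean when I say "the barrier"?

Start with the drawing: `OC[C:9](CCCC/[CH:3]=[CH:6]/[CH:2]=[CH2:4])=[CH2:1]>>OC[C@:9]12CCCC[C@@H:3]1[CH:6]=[CH:2][CH2:4][CH2:1]2`. C9 carries a hydroxymethyl group and a four-carbon tether, and its double bond goes to the methylene end C1. The other end of the tether sits on C3, which bears one hydrogen and belongs to the conjugated chain C3, C6, C2, C4.

The step drawn here, read from left to right, is an intramolecular Diels-Alder reaction.

The new bonds C4-C1 and C3-C9 form, C2-C6 rises to a double bond, and C1-C9, C4-C2 and C6-C3 each drops to a single bond. The product has two six-membered rings that share one bond. At the transition state the ring fusion is trans.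

The forecaster reasoned that neither partner was electronically activated. It expected the barrier to depend mainly on the intrinsic cost of the pericyclic reorganisation and on folding the tether. It thought the tether long enough to reach. The forecaster expected the new quaternary centre at C9 to push the barrier slightly upward. For the reaction energy, the forecaster reasoned that trading two pi bonds for two sigma bonds should be strongly exothermic. It assumed that the trans fusion would carry no extra penalty.

Before we quote a height, we need a convention: energies are given in electronic energy at ωB97M-V/def2-TZVP//B3LYP-D3(BJ)/def2-SVP in the gas phase and a barrier is counted from the reactant at its lowest located minimum, unless something else is named. On that footing the step has a barrier of 31.2 kcal/mol at ωB97M-V/def2-TZVP//B3LYP-D3(BJ)/def2-SVP in the gas phase, in electronic energy, above the reactant at its lowest located minimum. Concerning this height, the blind forecast of 30.0 kcal/mol for the barrier in electronic energy above the reactant at its lowest located minimum at ωB97M-V/def2-TZVP//B3LYP-D3(BJ)/def2-SVP in the gas phase proved 1.2 kcal/mol too low, which counts as a hit.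

Now walk through the kinds of energy. Zero-point energy brings a barrier of 32.6 kcal/mol at ωB97M-V/def2-TZVP//B3LYP-D3(BJ)/def2-SVP in the gas phase, in electronic energy with zero-point energy, above the reactant at its lowest located minimum. Enthalpy gives a barrier of 31.0 kcal/mol at ωB97M-V/def2-TZVP//B3LYP-D3(BJ)/def2-SVP in the gas phase, in enthalpy, above the reactant at its lowest located minimum. The harmonic free energy comes to a barrier of 36.8 kcal/mol at ωB97M-V/def2-TZVP//B3LYP-D3(BJ)/def2-SVP in the gas phase, in free energy (harmonic, 1 atm), above the reactant at its lowest located minimum. The molar standard state gives a barrier of 36.8 kcal/mol at ωB97M-V/def2-TZVP//B3LYP-D3(BJ)/def2-SVP in the gas phase, in free energy (harmonic, 1 M), above the reactant at its lowest located minimum.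

Grimme's treatment of low modes gives each vibration an entropy between that of a harmonic oscillator and that of a free rotor, the softer vibrations lying closer to the rotor, while zero-point energy and enthalpy stay harmonic. With this treatment the step has a barrier of 35.3 kcal/mol at ωB97M-V/def2-TZVP//B3LYP-D3(BJ)/def2-SVP in the gas phase, in free energy (low modes after Grimme, 1 atm), above the reactant at its lowest located minimum. Its molar counterpart is a barrier of 35.3 kcal/mol at ωB97M-V/def2-TZVP//B3LYP-D3(BJ)/def2-SVP in the gas phase, in free energy (low modes after Grimme, 1 M), above the reactant at its lowest located minimum.

The start of the count is a choice as well. The other starting point gives a barrier of 24.9 kcal/mol at ωB97M-V/def2-TZVP//B3LYP-D3(BJ)/def2-SVP in the gas phase, in electronic energy, above the minimum at the reactant end of the path.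

Last comes where the step leads. The path shows a reaction energy of -35.6 kcal/mol at ωB97M-V/def2-TZVP//B3LYP-D3(BJ)/def2-SVP in the gas phase, in electronic energy, between the minima at the two ends of the path. The geometry method gives a reaction energy of -32.3 kcal/mol at B3LYP-D3(BJ)/def2-SVP in the gas phase, in electronic energy, between the minima at the two ends of the path. The step also has a reaction energy of -40.2 kcal/mol at ωB97M-V/def2-TZVP//B3LYP-D3(BJ)/def2-SVP in the gas phase, in electronic energy, between the reactant and the product, each at its lowest located minimum. The blind forecast of -38.0 kcal/mol for the reaction energy in electronic energy between the reactant and the product, each at its lowest located minimum at ωB97M-V/def2-TZVP//B3LYP-D3(BJ)/def2-SVP in the gas phase proved 2.2 kcal/mol too high.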